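`C[SiH2:1][CH2:5]/[CH:2]=[CH:9]/c1cccc(Cl)c1`

The silicon atom Si1 carries a methyl group and two hydrogens, and its fourth bond goes to the methylene carbon C5. C5 is joined to C2, and C2 is double-bonded to C9, which bears a hydrogen and a chlorophenyl ring. The reaction as drawn is `C[SiH2:1][CH2:5]/[CH:2]=[CH:9]/c1cccc(Cl)c1>>C[SiH2:1][C@@H:9](c1cccc(Cl)c1)[CH:2]=[CH2:5]`. The step drawn here, read from left to right, is a 1,3-silyl shift of an allylsilane. Comparing the two sides, Si1-C9 forms and Si1-C5 breaks. C5-C2 rises to a double bond and C2-C9 drops to a single bond. Silicon thus passes from one end of the three-carbon chain C5, C2, C9 to the other, and the double bond passes the opposite way. On the right-hand side C9 holds silicon, the ring, a hydrogen and C2, while C5 has become a methylene end. Si1 keeps its methyl group and both hydrogens. The chlorophenyl ring stands on C9 on both sides, and none of its bonds is drawn as changing. Neither side carries a formal charge. The drawing leaves open where the transition state lies, how high it stands and in what order the two silicon-carbon bonds change.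

Along the path, by bond order is meant the Wiberg bond order in the IAO basis. As for the energies, the level here is B3LYP-D3(BJ)/def2-SVP in the gas phase and the kind of energy electronic energy, save where another is named; a barrier is measured from the minimum at the reactant end of the path. The two bonds to look at are those at silicon, Si1-C9 and Si1-C5. Once 3% of the stretch of the path in which the bonds change lies behind, the electronic energy at B3LYP-D3(BJ)/def2-SVP in the gas phase has come to 23.0 kcal/mol above the minimum at the reactant end of the path; Si1-C9 measures 2.79 Å (bond order 0.04), Si1-C5 measures 1.96 Å (0.79).

Where does the transition state lie? The transition state comes at 53% of the stretch of the path in which the bonds change. How far have the two bonds changed there? At the transition state the two forming and breaking bonds stand, on average, at 52% of their change in bond order; under 40% counts as early and over 60% as late, so it is central; the per cent of the stretch measures something else, the place on the way. Which of the two has come further at that point? Si1-C5 is further along than Si1-C9 at the transition state. How high does the path climb? The climb comes out as a barrier of 48.7 kcal/mol in electronic energy above the minimum at the reactant end of the path at B3LYP-D3(BJ)/def2-SVP in the gas phase. Beside it stands a barrier of 48.2 kcal/mol in electronic energy above the minimum at the reactant end of the path at ωB97M-V/def2-TZVP//B3LYP-D3(BJ)/def2-SVP in the gas phase.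

Do Si1-C9 and Si1-C5 change together or one after the other? Along the path Si1-C9 lags behind Si1-C5. In numbers, Si1-C5 is half changed at 34% of the stretch of the path in which the bonds change, and Si1-C9 is half changed at 68% of that stretch. The path has a single stage.

Back at silicon, the bonds to read are again Si1-C9 and Si1-C5. Once 97% of the stretch of the path in which the bonds change lies behind, the electronic energy at B3LYP-D3(BJ)/def2-SVP in the gas phase has come to 27.0 kcal/mol above the minimum at the reactant end of the path; Si1-C9 measures 1.99 Å (bond order 0.74), Si1-C5 measures 2.89 Å (0.03). From the point at 97% of that stretch the energy has 20.8 kcal/mol yet to fall to the minimum at the product end of the path. The calculation gives a reaction energy of 6.2 kcal/mol in electronic energy between the minima at the two ends of the path at B3LYP-D3(BJ)/def2-SVP in the gas phase.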